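`C/[N:3]=[N+:9](\C)[N-:1]C(=O)C(F)(F)F.COC[C:8]#[CH:6]>>COC[C:8]1=[CH:6][N:1](C(=O)C(F)(F)F)[N:9](C)[N:3]1C`

`C/[N:3]=[N+:9](\C)[N-:1]C(=O)C(F)(F)F.c1coc([C:8]#[CH:6])n1>>C[N:3]1[N:9](C)[N:1](C(=O)C(F)(F)F)[CH:6]=[C:8]1c1ncco1`

Taken from left to right as drawn, the one reaction is a 1,3-dipolar cycloaddition of an azimine to an alkyne and so is the other.

The single change between the two structures is the group on C8: a methoxymethyl group in the methoxymethyl member and an oxazol-2-yl ring in the oxazol-2-yl member. The left-hand side of each reaction holds two molecules. One is the same azimine for both members, a chain of three nitrogen atoms, N3, N9 and N1. N3 and N9 each carry a methyl group, N1 carries a trifluoroacetyl group, N9 bears a formal positive charge and N1 a formal negative charge. The other molecule is a terminal alkyne, with C6 as its hydrogen-bearing end and C8 as its substituted end. The right-hand side of each reaction holds one molecule, a five-membered ring of N1, N9, N3, C8 and C6. This ring has two bonds that the left-hand side lacks: N3-C8 and N1-C6. No bond between the labelled atoms is gone. N3-N9, a double bond on the left, is a single bond on the right, and C8-C6, a triple bond on the left, is a double bond on the right. The two formal charges are absent from the right-hand side. The changed group sits directly on an atom whose bonds change, on both sides: on the left on the alkyne carbon C8, on the right on the ring carbon C8, which is bonded to N3 and C6. The methoxymethyl group is attached through its methylene carbon, the oxazol-2-yl ring through the ring carbon between its oxygen and nitrogen atoms.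

Two reaction energies within 1.0 kcal/mol of each other are too close to call; otherwise the more negative one is named as the lower; for both members the reaction energy is taken between the separate, relaxed molecules of the two sides, right-hand side less left-hand side; reactants and products keep the structures optimised at B3LYP-D3(BJ)/def2-SVP, at whichever level their energy is computed; gas phase and electronic energy are common to the four reaction energies.

The methoxymethyl member's reaction energy at B3LYP-D3(BJ)/def2-SVP amounts to -68.1 kcal/mol, the oxazol-2-yl member's to -69.5 kcal/mol, so that the oxazol-2-yl member lies 1.4 kcal/mol lower.

The reaction energies at B3LYP-D3(BJ)/def2-TZVP are -56.3 kcal/mol (the methoxymethyl member) and -58.3 kcal/mol (the oxazol-2-yl member); the oxazol-2-yl member's reaction energy is the lower of the two, by 2.0 kcal/mol.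

The oxazol-2-yl member's reaction energy less the methoxymethyl member's equals the energy of an exchange on paper, in which the oxazol-2-yl member's reaction runs forwards and the methoxymethyl member's backwards.

The methoxymethyl member's reaction energy shifts by +11.8 kcal/mol between B3LYP-D3(BJ)/def2-SVP and B3LYP-D3(BJ)/def2-TZVP; the oxazol-2-yl member's shifts by +11.2 kcal/mol: the difference goes from -1.4 kcal/mol to -2.0 kcal/mol, a change of 0.6 kcal/mol.

The count for this class covers 570 pairs built from 377 reactions: 1.1 kcal/mol is the median size of a difference's change, 9.5 kcal/mol that of a reaction energy's shift; in eight pairs out of ten the change is 1.8 kcal/mol or less; a lower member is named at B3LYP-D3(BJ)/def2-SVP in 447 pairs; at B3LYP-D3(BJ)/def2-TZVP that member stays lower in 411, gives way in none, and the call is too close in 36; this pair is part of that count.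

For a pair of the class that was not counted, the difference at B3LYP-D3(BJ)/def2-SVP is kept as the estimate at B3LYP-D3(BJ)/def2-TZVP, with 1.8 kcal/mol either way covering eight cases out of ten; of the 447 ranked pairs the ranking survives in 411; the 1.1 kcal/mol of a difference compares with 9.5 kcal/mol for a reaction energy on its own: at least double; what is measured is the change of level, not the error of either level.

The rule, applied to this pair, misses by 0.6 kcal/mol, within the 1.8 kcal/mol allowed; at B3LYP-D3(BJ)/def2-SVP as at B3LYP-D3(BJ)/def2-TZVP, the lower reaction energy belongs to the oxazol-2-yl member.

How often such an estimate holds was counted on some computed cases of the class; for further cases it may hold less often.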